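Two bonds have to be made in `CC(C)[N-:2]/[N+:4](C)=[N:3]/C.CC(=O)[C:5]#[CH:7]>>CC(=O)[C:5]1=[CH:7][N:3](C)[N:4](C)[N:2]1C(C)C`: N3-C7 and N2-C5. N3-N4 drops to a single bond. C7-C5 stands as a triple bond on the left and as a double bond on the right.

The step drawn here, read from left to right, is a 1,3-dipolar cycloaddition of an azimine to an alkyne.

The azimine `C/[N:3]=[N+:4](\C)[N-:2]C(C)C` carries an isopropyl group on N2 and one methyl group each on N4 and N3. Its three nitrogens form a chain with N4 in the middle. As drawn, N2 bears the negative formal charge and N4 the positive one. The alkyne `[CH:7]#[C:5]C(C)=O` carries an acetyl group on C5 and a hydrogen on C7. The product `CC(=O)[C:5]1=[CH:7][N:3](C)[N:4](C)[N:2]1C(C)C` bears no formal charge. Its ring has five atoms, N2, N4, N3, C7 and C5, and the acetyl group stands on C5, next to N2. The terminal nitrogen N3 is thus bonded to the hydrogen-bearing carbon C7, and the terminal nitrogen N2 to the acetyl-bearing carbon C5.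

For the numbers below, the level is B3LYP-D3(BJ)/def2-SVP in the gas phase and the energies are given in electronic energy, unless something else is named; a barrier is counted from the complex of the two partners. The bond orders are of Wiberg's kind, in the IAO basis and the charges are IAO charges.

Where on the path does the transition state lie? The transition state lies at 29% of the stretch of the path in which the bonds change, and judged by how far the bond changes have come, the transition state is early. The atoms to look at there are N3 and C7, then N2 and C5. 29% into the stretch of the path in which the bonds change, the electronic energy at B3LYP-D3(BJ)/def2-SVP in the gas phase stands at 12.3 kcal/mol above the complex of the two partners; N3-C7 is 1.87 Å long (bond order 0.48), N2-C5 is 2.65 Å long (0.16). Which of the two new bonds has come further at that point? N3-C7 is further along than N2-C5 at the transition state.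

And how high is this saddle point? The calculation finds a barrier of 12.3 kcal/mol in electronic energy above the complex of the two partners at B3LYP-D3(BJ)/def2-SVP in the gas phase. Beside it stands a barrier of 16.1 kcal/mol in electronic energy above the complex of the two partners at ωB97M-V/def2-TZVP//B3LYP-D3(BJ)/def2-SVP in the gas phase.

Do N3-C7 and N2-C5 change together or one after the other? Along the path N2-C5 lags behind N3-C7. Where does each of them pass the midpoint of its change? N3-C7 reaches half of its change at 34% of the stretch of the path in which the bonds change, and N2-C5 reaches half of its change at 60% of that stretch.

The bond to look at next is N2-C5, beside N3-C7. 76% into the stretch of the path in which the bonds change, the electronic energy at B3LYP-D3(BJ)/def2-SVP in the gas phase stands at 15.1 kcal/mol below the complex of the two partners; N3-C7 is 1.43 Å long (bond order 1.06), N2-C5 is 1.84 Å long (0.76). The point at 76% of that stretch is not the path's end: its energy stands 37.5 kcal/mol above the minimum at the product end of the path. The calculation gives a -52.6 kcal/mol reaction energy in electronic energy between the minima at the two ends of the path at B3LYP-D3(BJ)/def2-SVP in the gas phase.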